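Which bonds change in `C1OC[C@@H:2]([OH:6])[CH2:1]1>>C(OC[CH:2]=[O:6])[CH3:1]`, and what should I allow for when I quote the barrier of a step like this one?

Start with the bonds to be made and broken: C1-H6 forms, O6-H6 breaks and C2-C1 breaks, while O6-C2 rises to a double bond, all in the same step.

The steps of its class are taken from two public data sets and computed anew: those in which the same pattern of bonds between the same elements forms, breaks and changes in order.

Now let us go through the reactant slowly, atom by atom. It is a saturated five-membered ring of four carbons and one oxygen, with a hydroxyl group on one of the ring carbons, and neither it nor the product carries a formal charge. The carbon with the hydroxyl group is C2. It bears O6, which in turn bears H6, and it also carries one hydrogen of its own, which makes C2 the one stereocentre of the molecule as drawn. C2 has two ring neighbours: C1 and a methylene carbon attached to the ring oxygen. C1 is a methylene carbon as well, and its other ring neighbour is the remaining ring carbon, again a methylene attached to the ring oxygen. The ring oxygen is outside the reacting atoms, and both of its carbon-oxygen bonds stay as drawn.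

The hydrogen H6 leaves O6 and ends on C1, the ring neighbour of the carbon that bears O6. At the saddle point the reacting atoms C1, C2, O6 and H6 form a ring of four atoms.

The product has no ring: it is an open-chain ether. At one end C1 now bears three hydrogens as a methyl group, and at the other end C2 is an aldehyde carbon, double-bonded to O6 and bearing one hydrogen.

Barriers from the minimum at the reactant end of the path, in electronic energy, in the gas phase, on geometries optimised at B3LYP-D3(BJ)/def2-SVP.

At B3LYP/def2-SVP this step's barrier is 85.7 kcal/mol, at B3LYP-D3(BJ)/def2-SVP 85.7 kcal/mol: a move by 0.0 kcal/mol.

Of its class 194 steps are computed alike: for them that move has a median of 0.0 kcal/mol, and eight of ten lie between -0.4 kcal/mol and +0.4 kcal/mol: this step lies inside that span.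

Between B3LYP/def2-SVP and B3LYP-D3(BJ)/def2-SVP the class's median move is small, 0.0 kcal/mol: on a next step of this class computed alike it is the allowance that counts: 0.4 kcal/mol around the barrier at B3LYP/def2-SVP with the median added, as in eight of ten or more of these steps.

For this step too the sum came within the allowance: 85.7 kcal/mol, 0.0 kcal/mol from its barrier at B3LYP-D3(BJ)/def2-SVP; with nothing added the two barriers lie 0.0 kcal/mol apart; this step is one of the 194 steps counted.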